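In `C1CCC(C[S:5][O:3][CH2:6][C:9]#[CH:4])C1>>C1CCC(C[S@:5]([CH:4]=[C:9]=[CH2:6])=[O:3])C1`, C4-S5 forms. C6-O3 breaks in the same step. The starting molecule has a sulfur and an oxygen joined by a single bond, S5 to O3. S5 carries one further group, a methylene that stands on a cyclopentane ring of five carbons. O3 has its second bond to C6, a methylene carbon, and C6 is joined to C9. C9 and C4 share a triple bond, and C4 is the end of the chain, with one hydrogen on it. The reacting atoms S5, O3, C6, C9 and C4 form a ring of five atoms at the saddle point. The product is a sulfoxide with an allene on its sulfur. O3-S5 rises to a double bond, giving S5 its sulfoxide oxygen. C4-C9 drops to a double bond, and C9-C6 rises to a double bond. C4 now bears the sulfur and its one hydrogen, C9 stands between two double bonds, and C6 is a terminal methylene.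

We have computed 38 reactions of this reaction's class ourselves and counted them into a card (the numbers of one class's reactions, counted together); as drawn, each of them is a [2,3]-sigmatropic rearrangement of a propargylic sulfenate to an allenyl sulfoxide; all of them start from a prop-2-ynyl sulfenate whose sulfur stands on a CH2 group. Energies are electronic energies at ωB97M-V/def2-TZVP//B3LYP-D3(BJ)/def2-SVP in the gas phase; a barrier counts from the minimum at the reactant end of the path. From 22.3 kcal/mol to 24.0 kcal/mol run the middle eight tenths of the card's barriers; the median of all is 23.1 kcal/mol. The card checks itself: one member is left out and estimated by the median of the rest, and so each in turn; the mean miss is 0.5 kcal/mol, and 100% of the members are met within two kcal/mol. Made without this reaction, the estimate is 23.2 kcal/mol. This reaction's calculated barrier is 22.3 kcal/mol. Against the card's middle eight tenths this barrier lies at the span's lower edge, within 0.1 kcal/mol of that end. The estimate stands 0.9 kcal/mol too high, which is larger than the 0.5 kcal/mol that the card errs by on the mean. At the saddle point, C4-S5 spans 2.27 Å to 2.37 Å over the card's middle eight tenths, is estimated at 2.32 Å and calculated at 2.27 Å; C6-O3 spans 1.83 Å to 1.94 Å over the card's middle eight tenths, is estimated at 1.87 Å and calculated at 1.86 Å.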